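Start with the two molecules as drawn. The diene `Br[C:1]([CH:3]=[CH2:4])=[CH2:7]` carries a bromine on C1, one of its two inner carbons, and both of its ends, C4 and C7, are plain methylene groups. The alkene partner `CC/[CH:8]=[CH:2]/C=O` is an enal: C2 bears the aldehyde group and C8 bears an ethyl group. In the product `CC[C@H:8]1[CH2:7][C:1](Br)=[CH:3][CH2:4][C@@H:2]1C=O` the ends of the diene are tied to the two alkene carbons. C4-C2 forms and C7-C8 forms. C4-C3 drops to a single bond, C1-C7 drops to a single bond and C2-C8 drops to a single bond, while C3-C1 rises to a double bond that still holds the bromine. The outcome is a cyclohexene with the ethyl group and the aldehyde group on neighbouring ring carbons.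

At the saddle point the reacting atoms form a ring of six atoms, with the diene s-cis and the approach exo. That geometry, like those of the separate starting molecules and the product, was optimised at B3LYP-D3(BJ)/def2-SVP in the gas phase. Every other level named below is a single point on those same geometries.

A synthetic chemist who picks a barrier out of a paper gets a barrier at some level. How does the number for this one saddle point differ when the level is changed? What does the reaction energy do? Before any energy, the convention: barriers are counted from the separated molecules; unless something else is named they are given in electronic energy, in the gas phase, at B3LYP-D3(BJ)/def2-SVP.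

The shifts come before the barriers, beginning with the second basis set. In electronic energy in the gas phase, the change from B3LYP-D3(BJ)/def2-SVP to B3LYP-D3(BJ)/def2-TZVP//B3LYP-D3(BJ)/def2-SVP raises the barrier, counted from the separated molecules, by 4.3 kcal/mol. Next in line, in electronic energy in the gas phase, the change from B3LYP-D3(BJ)/def2-SVP to M06-2X/6-31G(d)//B3LYP-D3(BJ)/def2-SVP raises the barrier, counted from the separated molecules, by 2.2 kcal/mol. After that, in electronic energy in the gas phase, the change from B3LYP-D3(BJ)/def2-SVP to PBE0-D3(BJ)/def2-SVP//B3LYP-D3(BJ)/def2-SVP lowers the barrier, counted from the separated molecules, by 1.8 kcal/mol. To finish the series, in electronic energy in the gas phase, the change from B3LYP-D3(BJ)/def2-SVP to ωB97X-D/def2-SVP//B3LYP-D3(BJ)/def2-SVP raises the barrier, counted from the separated molecules, by 3.7 kcal/mol.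

Now the barriers themselves, in the same order: on the geometries optimised at B3LYP-D3(BJ)/def2-SVP, the saddle point's and those of the minima on both sides, the barrier in electronic energy above the separated molecules in the gas phase comes to 11.3 kcal/mol at B3LYP-D3(BJ)/def2-SVP, 15.5 kcal/mol at B3LYP-D3(BJ)/def2-TZVP, 13.5 kcal/mol at M06-2X/6-31G(d), 9.5 kcal/mol at PBE0-D3(BJ)/def2-SVP and 14.9 kcal/mol at ωB97X-D/def2-SVP.

The reaction energies remain. The geometry's own level yields a reaction energy in electronic energy between the separate, relaxed molecules of the two sides at B3LYP-D3(BJ)/def2-SVP in the gas phase that comes to -42.7 kcal/mol. With the second basis set the calculation has a reaction energy in electronic energy between the separate, relaxed molecules of the two sides at B3LYP-D3(BJ)/def2-TZVP//B3LYP-D3(BJ)/def2-SVP in the gas phase that comes to -34.3 kcal/mol. Then comes a reaction energy in electronic energy between the separate, relaxed molecules of the two sides at M06-2X/6-31G(d)//B3LYP-D3(BJ)/def2-SVP in the gas phase that comes to -49.1 kcal/mol. The next single points return a reaction energy in electronic energy between the separate, relaxed molecules of the two sides at PBE0-D3(BJ)/def2-SVP//B3LYP-D3(BJ)/def2-SVP in the gas phase that comes to -53.0 kcal/mol. The series closes with a reaction energy in electronic energy between the separate, relaxed molecules of the two sides at ωB97X-D/def2-SVP//B3LYP-D3(BJ)/def2-SVP in the gas phase that comes to -51.3 kcal/mol. Outside that comparison, ωB97M-V/def2-TZVP, which benchmarks usually find more accurate, gives this step a barrier of 18.4 kcal/mol and a reaction energy of -44.0 kcal/mol on the same geometries.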